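A forecast made blind had the structures, the bonds that change, the level and the medium to go on; it had no number of the calculation. The reaction as drawn is `COC(=O)[C@]1(C)C[C@H](C#N)[C@H](c2ccccc2Cl)[N@@H+:9]1[C@@:10](Oc1ccccc1)(OC(C)(C)C)[O-:6].[nH:8]1cccc[c:5]1=[O:3]>>[OH:6][C@:10](Oc1ccccc1)(OC(C)(C)C)[N:9]1[C@](C)(C(=O)OC)C[C@H](C#N)[C@@H]1c1c(cccc1)Cl.c1[c:5]([n:8]ccc1)[OH:3]`. What happens here is a proton relay by way of 2-pyridone which converts a zwitterionic tetrahedral adduct into the neutral one.

The five-membered ring of the substrate bears an ester group, a methyl group, a cyano group and a chlorophenyl group. Its ring nitrogen N9 carries a positive formal charge and the hydrogen H9. The neighbouring carbon C10 bears a phenoxy group, a tert-butoxy group and the negatively charged oxygen O6. The pyridone carries H8 on N8 and the carbonyl oxygen O3 on C5. Two bonds form, O6-H8 and H9-O3, and two break, N9-H9 and N8-H8.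

The forecaster pictured the pyridone bridging the two charged sites in a roomy ring. The forecaster reasoned that separated charges on nearby atoms would be very unfavourable in the gas phase. It judged the alkoxide oxygen to be a very strong base. The forecaster thought the ammonium proton unusually acidic. It reasoned that the ester, cyano and chloroaryl groups would add to that acidity. Short, strong contacts should therefore link the partners in the reactants, and that would leave a shallow well. The forecaster concluded that the barrier would demand little more than proton motion within those contacts. The alkoxide was expected to be the stronger driving partner. The forecaster expected H8 to lie close to O6 at the transition state, in a bond to oxygen that would be only modestly stretched. H9 was expected to have begun leaving N9, pulled by the negative charge developing on the pyridone.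

A neural network potential named OrbMol v2 provided both energies and geometries. The measure is gas-phase electronic energy, from the minimum on the reactant side; at the reactant end the molecules form a single complex. For this step the calculation arrives at a barrier that comes to 5.6 kcal/mol, and the blind guess of 3.0 kcal/mol for the barrier lies 2.6 kcal/mol under the calculated value. The step as a whole comes with a -3.6 kcal/mol reaction energy from the first minimum to the last, with the products still together as one complex. The start is one located arrangement of the partners, in one conformer, which need not be the lowest.

Next come the bonds themselves. GFN2-xTB yielded the bond orders, of Wiberg's kind. Among the bonds between heavy atoms, the saddle point has a bond order of 1.13 for C10-O6 at the saddle, a bond order of 0.82 for N9-C10 and a bond order of 1.35 for O3-C5.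

The pyridone gives up H8 from N8. The reactant has N8-H8 measuring 1.04 Å at the path's start, and the saddle point has N8-H8 at 1.35 Å at the transition state. That same bond shows a bond order of 0.36 for N8-H8. On the other side of the pyridone, O3 receives H9, and the saddle point has H9-O3 of length 1.42 Å in the transition state with a bond order of 0.25 for H9-O3. The products have an H9-O3 distance of 0.99 Å at the path's product end.

The proton H8 arrives at O6, and the products have O6-H8 of length 0.99 Å at the end of the path. The saddle point carries a bond order of 0.50 for O6-H8 at the saddle. The optimised structure there gives O6-H8 at 1.15 Å at the saddle, and the guess of 1.15 Å for O6-H8 is exactly the calculated value.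

The remaining bond sits at N9, where the reactant has an N9-H9 distance of 1.05 Å at the reactant end. The saddle point shows a bond order of 0.63 for N9-H9 in the transition structure. In its geometry the computation shows an N9-H9 length of 1.13 Å at the saddle, and the guess of 1.15 Å for N9-H9 is 0.02 Å longer than the calculated value. The potential approximates ωB97M-V with def2-TZVPD. One shift fitted to DFT on related steps lowered the energy of the saddle point by three tenths of a kcal/mol. The electronic energies contain no zero-point energy, and a hydrogen moves in this step.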